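`C[CH2:3][OH:8].C/[N:7]=[CH:1]/c1ccco1`

A methyl group sits on C3 and a furan ring on C1 in the reaction as drawn, `C[CH2:3][OH:8].C/[N:7]=[CH:1]/c1ccco1>>C[CH:3]=[O:8].C[NH:7][CH2:1]c1ccco1`. The step drawn here, read from left to right, is an uncatalysed transfer of two hydrogens from an alcohol to an imine. On the left stands ethanol, `C[CH2:3][OH:8]`, whose C3 carries the methyl group, O8, H3 and one further hydrogen, while H8 sits on O8. Beside it stands the imine `C/[N:7]=[CH:1]/c1ccco1`: C1 carries one hydrogen and the furan ring, joined through the ring carbon next to the ring oxygen, and it is double-bonded to N7, which carries a methyl group. On the right stand acetaldehyde, `C[CH:3]=[O:8]`, and the amine `C[NH:7][CH2:1]c1ccco1`. H3 passes from C3 to C1: H3-C3 breaks and H3-C1 forms. H8 passes from O8 to N7: O8-H8 breaks and H8-N7 forms. C3-O8 rises to a double bond, and C3 of acetaldehyde is the carbonyl carbon, bearing the methyl group and one hydrogen. C1-N7 drops to a single bond. In the amine, C1 is a methylene carbon between the furan ring and N7, with H3 as one of its two hydrogens, and N7 bears the former H8, C1 and the methyl group. Only the level of the energy changes: the geometries are those of B3LYP-D3(BJ)/def2-SVP; electronic energies in the gas phase are used throughout; by reaction energy is meant the difference between the separate, relaxed molecules of the two sides. For this step the calculation gives a reaction energy of -2.2 kcal/mol at M06-2X/def2-TZVP and of -3.9 kcal/mol at ωB97M-V/def2-TZVP: the reaction energy shifts by -1.7 kcal/mol. In this class, with 168 steps counted, the shift has a median of -1.2 kcal/mol, eight of ten from -1.6 kcal/mol to -0.9 kcal/mol; this step, one of those counted, lies under that span. For a further step of this class, the reaction energy at ωB97M-V/def2-TZVP is estimated as the one at M06-2X/def2-TZVP less 1.2 kcal/mol; the margin is 0.4 kcal/mol, that span's farthest reach from its median; it is the shift's spread that the margin measures: how near either level comes to the true value is another matter. This step by the rule: -2.2 kcal/mol less 1.2 kcal/mol comes to -3.4 kcal/mol, where ωB97M-V/def2-TZVP gives -3.9 kcal/mol; 0.5 kcal/mol apart, outside the margin.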